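What could the forecaster see, and what was hidden from it? It had the two drawn molecules, the product, the list of bonds that change, and the level and medium of the task. It had no energy, no length, no bond order. To fix the names: partner A is `[O-:2][N+:1]#[C:6]Cl`, which bears N1, O2 and C6, and partner B is `[CH2:3]=[C:8](CC)C(=O)OC`, which bears C3 and C8. As drawn, partner A is a linear chain of chlorine, C6, N1 and O2, with the formal positive charge on N1 and the negative one on O2. Partner B has a terminal methylene carbon, C3, doubly bonded to C8, and C8 bears an ethyl group and a methyl ester group. In the product `CC[C@@:8]1(C(=O)OC)[CH2:3][O:2][N:1]=[C:6]1Cl` a ring of five atoms has closed: C6-C8 forms, and O2-C3 forms.

How did the reasoning run from there? The forecaster reasoned that C8 carries both the ethyl and the ester group, so that the bond from C6 to it should be the longer and less developed of the two. It thought that the exposed terminal carbon C3 would let the oxygen come closer, so that the carbon-oxygen contact should be the shorter one. For the barrier, the forecaster argued that additions of this dipole to plain alkenes should be easy and that the chlorine should make the dipole more reactive. It reasoned also that the two groups on C8 would add a cost, and that counting from a complex of the partners would add some more. With both contacts expected to be long and the ring unclosed, the forecaster concluded that the transition state should be early.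

What has to be known before anything else? The geometry of the saddle point, where the reacting atoms form a ring of five atoms. For the carbon-carbon contact the optimised structure has C6-C8 at 2.31 Å at the transition state, against C6-C8 at 1.52 Å at the product end of the path. On this distance, the blind forecast of 2.30 Å for C6-C8 at the transition state came out 0.01 Å too short, which counts as a hit. The oxygen end comes next: the same structure shows O2-C3 at 2.28 Å, and the finished bond has O2-C3 at 1.45 Å at the product end of the path. The blind forecast of 2.12 Å for O2-C3 at the transition state came out 0.16 Å too short.

Lengths of bonds to different elements are hard to set side by side; which quantity allows it? A convention is needed here: by bond order is meant the Wiberg bond order in the IAO basis, by charge the IAO charge, at B3LYP-D3(BJ)/def2-SVP. With that measure, the bond order of C6-C8 at the transition state, 0.22, and that of O2-C3, 0.23, are about the same. The bonds inside the two partners have also moved, with a bond order of 2.07 for C6-N1 at the transition state and a bond order of 1.60 for C8-C3. How far along is the whole change? In the calculation, the two forming bonds have made 24% of their change in bond order on average, and the analysis assigns a synchronicity of 0.97 at the transition state. As to where the saddle point lies on the way, the blind forecast that the transition state would be early holds: the saddle point is early.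

What does reaching this geometry cost each partner? The energies need their convention: barriers are counted from the complex of the two partners; unless something else is named they are given in electronic energy, in the gas phase, at ωB97M-V/def2-TZVP//B3LYP-D3(BJ)/def2-SVP. Splitting the transition state into its two bent fragments, the electronic distortion energy of partner A at B3LYP-D3(BJ)/def2-SVP in the gas phase, 14.3 kcal/mol, is larger than that of partner B, 3.4 kcal/mol. Set against these costs is an electronic interaction energy of -14.6 kcal/mol between the two distorted partners at the transition state at B3LYP-D3(BJ)/def2-SVP in the gas phase.

Does the medium matter to the height? For the polar case, going from the gas phase to the SMD (solvation model based on density) continuum model of acetonitrile at B3LYP-D3(BJ)/def2-SVP, in electronic energy, moves the barrier, counted from the separated molecules, by 0.7 kcal/mol, which counts as about the same. And where does the path end? The computed path closes with a reaction energy in electronic energy between the minima at the two ends of the path at ωB97M-V/def2-TZVP//B3LYP-D3(BJ)/def2-SVP in the gas phase that comes to -52.2 kcal/mol.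

How high, finally, is the climb, and does the answer depend on the functional? The single points say that on the geometries optimised at B3LYP-D3(BJ)/def2-SVP, the saddle point's and those of the minima on both sides, the barrier in electronic energy above the complex of the two partners in the gas phase comes to 9.9 kcal/mol at B3LYP-D3(BJ)/def2-SVP, 12.9 kcal/mol at M06-2X/6-311+G(d,p), 12.5 kcal/mol at M06-2X/6-31G(d), 12.9 kcal/mol at ωB97X-D/def2-SVP and 12.2 kcal/mol at ωB97M-V/def2-TZVP. About the height itself: the blind forecast of 14.0 kcal/mol for the barrier in electronic energy above the complex of the two partners at ωB97M-V/def2-TZVP//B3LYP-D3(BJ)/def2-SVP in the gas phase came out 1.8 kcal/mol too high, which counts as a hit.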